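`C[Si](C)(C)[C@@H:7]1[C:4](=O)[CH:1]=[C:5]1c1ccoc1`

How far does the barrier of this step shift between two kinds of calculation, and what should I allow for on a next step like it?

Start with the groups as drawn: a trimethylsilyl group sits on C7, a furan ring sits on C5, and a carbonyl oxygen sits on C4, the atom between C7 and C1. The whole reaction reads `C[Si](C)(C)[C@@H:7]1[C:4](=O)[CH:1]=[C:5]1c1ccoc1>>C[Si](C)(C)/[CH:7]=[C:5](\c1ccoc1)[CH:1]=[C:4]=O`. The step drawn here, read from left to right, is an electrocyclic ring opening of a cyclobutenone to a vinylketene.

Take the reactant atom by atom. It is a cyclobutenone, a four-membered ring of carbon atoms. C7 is the one saturated ring atom: it bears the silicon of the silyl group and one hydrogen, and it is a stereocentre as drawn. It is bonded to C4 and to C5 inside the ring. C4 is the ketone carbon, bonded to C7 and C1. C1 bears one hydrogen and is double-bonded to C5. C5 bears the furan ring, joined through a ring carbon that has no bond to the ring oxygen. The two substituted ring atoms, C5 and C7, are neighbours.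

In the product the ring is gone: C4-C7 breaks. C4-C1 rises to a double bond, and C4 is now the ketene carbon, bonded to C1 and the oxygen alone. C5-C7 rises to a double bond, drawn with the silyl group and the furan ring cis across it. C1-C5 drops to a single bond, the link between the ketene and the new alkene.

Geometries from B3LYP-D3(BJ)/def2-SVP; on them electronic energies in the gas phase, barriers from the reactant at its lowest located minimum. This step's barrier is 26.3 kcal/mol at B3LYP/def2-SVP and 25.6 kcal/mol at B3LYP-D3(BJ)/def2-SVP: it moves by -0.7 kcal/mol. For that change the class's median is -0.5 kcal/mol over 578 steps computed alike; eight of ten lie between -1.3 kcal/mol and +0.1 kcal/mol; this step lies inside that span. The class's median move, -0.5 kcal/mol, is small: what counts on a next step of this class computed alike is the allowance: the barrier at B3LYP/def2-SVP with the median added came within 0.8 kcal/mol of the barrier at B3LYP-D3(BJ)/def2-SVP in eight of ten or more of these steps. For this step the sum is 25.8 kcal/mol and the barrier at B3LYP-D3(BJ)/def2-SVP 25.6 kcal/mol: 0.2 kcal/mol apart, within the allowance.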